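`C/[CH:5]=[CH:3]/[CH2:7][B:2]1OCCO1`

B2-C5 to make and B2-C7 to break, in `C/[CH:5]=[CH:3]/[CH2:7][B:2]1OCCO1>>C[C@@H:5]([CH:3]=[CH2:7])[B:2]1OCCO1`. As drawn, from left to right, this step is a 1,3-borotropic shift of an allylboron compound. Note to self, reading the reactant off the drawing: it is a neutral molecule with an unbranched chain of four carbons and boron on one end of that chain. The chain runs from a methyl group through C5 and C3 to C7. C5 and C3 share the double bond, drawn trans, and each carries one hydrogen. C5 also bears the methyl group. C3 is joined to C7 by a single bond, and C7 is a methylene carbon with two hydrogens and B2 on it. B2 has three substituents: C7 and two oxygens. Those oxygens belong to a five-membered ring made of B2, the two oxygens and two methylene carbons, and that ring is drawn the same on both sides of the arrow. Four bonds change in all. B2-C7 breaks, B2-C5 forms, C3-C5 drops to a single bond and C7-C3 rises to a double bond. Every hydrogen stays on its carbon, and the methyl group stays on C5. New in the product are the bond from B2 to C5 and a terminal double bond, with C7 now a methylene end. C5 now bears B2, the methyl group, one hydrogen and C3, which makes it a stereocentre, drawn as one configuration. The geometries come from B3LYP-D3(BJ)/def2-SVP; the barriers, electronic energies in the gas phase, count from the reactant at its lowest located minimum. 42.6 kcal/mol at B3LYP-D3(BJ)/def2-SVP, 41.3 kcal/mol at ωB97M-V/def2-TZVP: this step's barrier moves by -1.3 kcal/mol between the two. The 49 steps of its class computed alike show -1.6 kcal/mol in the median for that change, eight of ten between -2.9 kcal/mol and -0.7 kcal/mol: this step lies inside that span. The barrier at B3LYP-D3(BJ)/def2-SVP with the class's median added came within 1.3 kcal/mol of the barrier at ωB97M-V/def2-TZVP in eight of ten or more of these steps: allow for as much on a next step of the class. For this step too the sum came within the allowance: 41.0 kcal/mol, 0.3 kcal/mol from its barrier at ωB97M-V/def2-TZVP; with nothing added the two barriers lie 1.3 kcal/mol apart; this step is itself among the 49 steps counted.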